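The structures as drawn come first. In `C[N+:2](=[CH2:5])[CH2-:3]` the central N2 carries a methyl group, and its two neighbours C3 and C5 are methylene ends with hydrogens alone. In `CC(=O)N[CH:8]=[CH2:6]` the acetamido group, bonded through its nitrogen, sits on C8, while C6 is a methylene end. Which of the four carbons that must link up bears a substituent? C8 alone does.

What has to happen to these atoms? The reaction as drawn is `C[N+:2](=[CH2:5])[CH2-:3].CC(=O)N[CH:8]=[CH2:6]>>CC(=O)N[C@H:8]1[CH2:3][N:2](C)[CH2:5][CH2:6]1`. C5-C6 forms and C3-C8 forms in the same step, C5-N2 drops to a single bond, and C6-C8 drops to a single bond. The drawn product is a five-membered ring of C3, N2, C5, C6 and C8, with the acetamido group on C8 and the methyl group on N2.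

Where is the fork, if both routes make the same bonds? It lies in the name of the transition state. Path 2 ends in `CC(=O)N[C@@H]1CCN(C)C1`, and its transition state is exo, with the acetamido group as the reference group. Path 1 ends in `CC(=O)N[C@H]1CCN(C)C1`, and its transition state is endo. The two drawn products are mirror images, and each path gives both.

What can be argued from the drawings alone about the two barriers? The forecaster reasoned that the amide would offer no strong orbital gain on the endo path. The forecaster thought that the endo placement would bring the acetamido group near the methyl group on N2. It expected dipole repulsion there as well. It reasoned that the exo approach would reduce these contacts. The forecaster expected that path 2 would have the lower barrier.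

The level is ωB97M-V/def2-TZVP//B3LYP-D3(BJ)/def2-SVP in the gas phase and the energies are given in electronic energy, unless something else is named; a barrier is counted from the separated molecules. On the two barriers, the blind forecast that path 2 would have the lower barrier does not hold: the barrier in electronic energy above the separated molecules at ωB97M-V/def2-TZVP//B3LYP-D3(BJ)/def2-SVP in the gas phase on path 2, 1.4 kcal/mol, and that on path 1, 1.9 kcal/mol, are about the same.

How much separates the two paths? The barrier in electronic energy above the separated molecules at ωB97M-V/def2-TZVP//B3LYP-D3(BJ)/def2-SVP in the gas phase of path 1 and that of path 2 lie 0.5 kcal/mol apart, which counts as about the same. Path 2 and path 1 lie too close to name a winner.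

What of the far end of the reaction, the two products? The reaction energy in electronic energy between the separate, relaxed molecules of the two sides at ωB97M-V/def2-TZVP//B3LYP-D3(BJ)/def2-SVP in the gas phase on path 2, -72.4 kcal/mol, and that on path 1, -72.4 kcal/mol, are about the same.

Before anything can be said about the saddle points, the yardstick has to be named: bond orders are Wiberg bond orders in the IAO basis and charges are IAO charges, at B3LYP-D3(BJ)/def2-SVP. Where on the path do these structures stand? The transition state is early in both paths. And how do the two new bonds compare on path 1? C5-C6 and C3-C8 are about equally far along at the transition state of path 1.

Which bond shares and charges can be set side by side across the two paths? The two paths are about the same in the share of its change in bond order that C5-C6 has made, the share of its change in bond order that C3-C8 has made, the charge on C5, the charge on C6 and the charge on C8, all at the transition state. That leaves the dipole end C3, the atom that bonds to C8. The charge on C3 at the transition state of path 2, -0.34 e, is more negative than that at the transition state of path 1, -0.31 e.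

What do the energies at the geometry's own level say? The barrier in electronic energy above the separated molecules at B3LYP-D3(BJ)/def2-SVP in the gas phase on path 2, -2.0 kcal/mol, and that on path 1, -1.6 kcal/mol, are about the same.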